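Start with what sits on the reacting atoms. In `C=C/[CH:4]=[N+:6](/C)[O-:5]`, C4 carries a vinyl group and a hydrogen, and a double bond joins it to N6. N6 bears a methyl group and O5; it has the formal positive charge, and O5 has the formal negative charge. In `CC(C)[C:3]#[C:9]C`, a triple bond joins C3 and C9. C3 bears an isopropyl group, and C9 bears a methyl group.

Which alkyne carbon goes to which end of the other molecule? That question is the fork. Path 2 is `C=C/[CH:4]=[N+:6](/C)[O-:5].CC(C)[C:3]#[C:9]C>>C=C[C@H:4]1[N:6](C)[O:5][C:9](C)=[C:3]1C(C)C`, where C4-C3 forms and O5-C9 forms. Path 1 is `C=C/[CH:4]=[N+:6](/C)[O-:5].CC(C)[C:3]#[C:9]C>>C=C[C@H:4]1[N:6](C)[O:5][C:3](C(C)C)=[C:9]1C`, where C4-C9 forms and O5-C3 forms. On both paths C4-N6 drops to a single bond, C3-C9 drops to a double bond, and the product holds a five-membered ring of C4, N6, O5, C3 and C9. On path 2 the isopropyl group ends on the ring carbon bonded to C4. On path 1 it ends on the ring carbon bonded to O5.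

The forecaster reasoned that the vinyl group and the methyl group on N6 would get in the way at C4. It thought that the bare oxygen O5 would offer an open approach. It expected that the new carbon-carbon bond would be the further developed of the two. The forecaster argued that the isopropyl group on path 2 would have to pass both of those groups as that bond closed, and that this passage would raise the barrier. The forecaster expected that path 1 would have the lower barrier.

Now the barriers. The setting, unless another is named: electronic energy, ωB97M-V/def2-TZVP//B3LYP-D3(BJ)/def2-SVP, the gas phase, with a barrier measured from the separated molecules. The blind forecast that path 1 would have the lower barrier does not hold: the barrier in electronic energy above the separated molecules at ωB97M-V/def2-TZVP//B3LYP-D3(BJ)/def2-SVP in the gas phase on path 1, 15.2 kcal/mol, and that on path 2, 15.1 kcal/mol, are about the same.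

How far apart do the two barriers lie? The barrier in electronic energy above the separated molecules at ωB97M-V/def2-TZVP//B3LYP-D3(BJ)/def2-SVP in the gas phase of path 2 and that of path 1 lie 0.1 kcal/mol apart, which counts as about the same. Path 2 and path 1 lie too close to name a winner.

How far have the bonds come at the two saddle points? The bond orders are of Wiberg's kind, in the IAO basis and the charges are IAO charges, at B3LYP-D3(BJ)/def2-SVP. The transition state is early in both paths. For the new bonds of path 2, C4-C3 has made 34% of its change in bond order at the transition state of path 2, and O5-C9 has made 33% of its change in bond order. The new bonds of path 1 come next: C4-C9 has made 33% of its change in bond order at the transition state of path 1, and O5-C3 has made 33% of its change in bond order. At the transition state of path 1, C4-C9 and O5-C3 are about equally far along.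

Where does charge sit on the two alkyne carbons in these structures? The carbon bonding to C4 and the carbon bonding to O5 can be read in turn. Path 2 has -0.12 e on C3 at the transition state of path 2 and 0.02 e on C9. Path 1 has -0.11 e on C9 at the transition state of path 1 and 0.01 e on C3. For the atoms that receive these carbons, the two paths are about the same in the charge on C4 and the charge on O5, all at the transition state.

What remains is the energy of the two ring products. The reaction energy in electronic energy between the separate, relaxed molecules of the two sides at ωB97M-V/def2-TZVP//B3LYP-D3(BJ)/def2-SVP in the gas phase on path 2, -44.0 kcal/mol, is higher than that on path 1, -45.2 kcal/mol.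

The level of the optimised structures gives a second view of the two barriers. There, the barrier in electronic energy above the separated molecules at B3LYP-D3(BJ)/def2-SVP in the gas phase on path 1, 11.0 kcal/mol, and that on path 2, 11.3 kcal/mol, are about the same.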